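The forecaster saw the structures, the bonds that change, the level, the medium and the question asked; it saw no number of the calculation. The reaction as drawn is `Fc1ccc([C:9]#[N+:1][CH2-:3])cc1.N#C/[CH:6]=[CH:5]\C#N>>N#C[C@@H:6]1[C:9](c2ccc(F)cc2)=[N:1][CH2:3][C@@H:5]1C#N`. As drawn, from left to right, this step is a 1,3-dipolar cycloaddition of a nitrile ylide to an alkene. Partner A is `[CH2-:3][N+:1]#[C:9]c1ccc(F)cc1`, which bears N1, C3 and C9, and partner B is `N#C/[CH:6]=[CH:5]\C#N`, which bears C5 and C6. In partner A the methylene end C3 is joined to N1, and N1 is joined to C9, which bears the fluorophenyl group. N1 carries a formal positive charge and C3 a formal negative charge. In partner B the carbons C5 and C6 share a double bond, each bears one cyano group, and the two cyano groups stand cis. Two bonds form, C9-C6 and C3-C5, while C6-C5 drops to a single bond and C9-N1 drops to a double bond. The product `N#C[C@@H]1C(c2ccc(F)cc2)=NC[C@@H]1C#N` is a five-membered ring with one nitrogen atom.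

The forecaster reasoned that the two cyano groups would make partner B a strong acceptor. It reasoned that partner A would be a strongly nucleophilic dipole with a high-lying orbital. A small frontier gap and a low barrier should follow from that pairing. The forecaster reasoned that nucleophilic character would be concentrated on C3, probably mistakenly, as the nucleophilic end of such an ylide is usually the nitrile carbon, here C9; on the forecaster's premise, the C3-C5 bond should be considerably more developed than C9-C6 at the transition state. The fluorophenyl group on C9 was thought to delocalize charge away from that end and to delay C9-C6 further. The forecaster expected a reactant-like approach with long forming bonds because both partners should be polarized toward each other. It expected an early transition state in which C3-C5 would be the shorter of the two distances.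

What does the saddle point look like? The optimised structure has C9-C6 measuring 2.40 Å at the transition state. The forecast of 2.70 Å for C9-C6 came out 0.30 Å too long. In the same structure, the other forming bond shows C3-C5 measuring 2.52 Å. The forecast of 2.20 Å for C3-C5 came out 0.32 Å too short. C9-C6 at the transition state, 2.40 Å, is shorter than C3-C5, 2.52 Å. At the other end of the path, the product has C9-C6 measuring 1.55 Å at the product end of the path and C3-C5 measuring 1.56 Å.

Charges are IAO charges and bond orders are Wiberg bond orders in the IAO basis, at B3LYP-D3(BJ)/def2-SVP. How far have the bonds come at the saddle point? The structure carries a C9-C6 bond order of 0.23 at the transition state and a C3-C5 bond order of 0.22. It also has a C6-C5 bond order of 1.51 and a C3-N1 bond order of 1.48. Along the path, C9-C6 stands at 18% of its change in bond order, and C3-C5 stands at 17% of its change in bond order. In the calculation, the two forming bonds have made 18% of their change in bond order on average, with a synchronicity of 0.98 at the transition state. C9-C6 and C3-C5 are about equally far along at the transition state. As for where the saddle point lies on the path, the blind forecast that the transition state would be early holds: the saddle point is early.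

Across the two partners, partner A has given up 0.28 e of charge at the transition state, and partner B has taken up 0.28 e of charge at the transition state. Among the orbitals of the two partners stand the HOMO of partner A at -5.5 eV at B3LYP-D3(BJ)/def2-SVP and the LUMO of partner B at -3.2 eV at B3LYP-D3(BJ)/def2-SVP. The gap from the HOMO of partner A to the LUMO of partner B at B3LYP-D3(BJ)/def2-SVP, 2.4 eV, is smaller than the gap from the HOMO of partner B to the LUMO of partner A at B3LYP-D3(BJ)/def2-SVP, 6.9 eV.

The energies remain. Unless the sentence names something else, read every energy as electronic energy at ωB97M-V/def2-TZVP on geometries from B3LYP-D3(BJ)/def2-SVP in the gas phase and every barrier as measured from the complex of the two partners. The step as a whole comes with a reaction energy of -69.0 kcal/mol in electronic energy between the minima at the two ends of the path at ωB97M-V/def2-TZVP//B3LYP-D3(BJ)/def2-SVP in the gas phase. For the climb to the saddle point, keeping the structures of the saddle point and of the minima on both sides as B3LYP-D3(BJ)/def2-SVP gave them, the barrier in electronic energy above the complex of the two partners in the gas phase is 1.5 kcal/mol at B3LYP-D3(BJ)/def2-SVP, 0.7 kcal/mol at B3LYP-D3(BJ)/6-31G(d), 1.4 kcal/mol at M06-2X/6-311+G(d,p), 0.8 kcal/mol at M06-2X/6-31G(d) and 1.7 kcal/mol at ωB97M-V/def2-TZVP. The blind forecast of 7.0 kcal/mol for the barrier in electronic energy above the complex of the two partners at ωB97M-V/def2-TZVP//B3LYP-D3(BJ)/def2-SVP in the gas phase came out 5.3 kcal/mol too high.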